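For the step `C[S@:4]([CH2:3][CH3:8])=[N:2]S(=O)(=O)c1ccccc1F>>[CH2:8]=[CH2:3].C[S:4][NH:2]S(=O)(=O)c1ccccc1F`, which bonds change, what barrier does the calculation give it, and what allowance does its class call for on a next step?

The bond H8-N2 has to be made, and the bonds H8-C8 and C3-S4 have to be broken. As drawn, from left to right, this step is a syn elimination of a sulfilimine over five centres, the nitrogen taking the beta hydrogen, giving an alkene and a sulfenamide.

The reactant `C[S@:4]([CH2:3][CH3:8])=[N:2]S(=O)(=O)c1ccccc1F` has at its centre the sulfur S4, drawn as a stereocentre. S4 carries three groups: a methyl group, an ethyl group bound through its methylene carbon C3, and the nitrogen N2, joined by a double bond. The hydrogen H8 is one of the three hydrogens on C8, the terminal carbon of the ethyl group. Besides S4, N2 bears a sulfonyl group with two oxygens, and the sulfur of that group is bonded to a benzene ring. Fluorine is bonded to the ring carbon next to the one bearing the sulfonyl group. N2 carries no hydrogen in the reactant.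

The hydrogen H8 passes from C8 to N2. C8-C3 rises to a double bond, and these two carbons come away as ethene, `[CH2:8]=[CH2:3]`. What is new in the other product, `C[S:4][NH:2]S(=O)(=O)c1ccccc1F`, is the bond H8-N2, and the sulfur-nitrogen link is now drawn single, with S4 bearing the methyl group and N2.

On geometries from B3LYP-D3(BJ)/def2-SVP throughout: electronic energies in the gas phase, with barriers from the reactant at its lowest located minimum. Between B3LYP/def2-SVP and B3LYP-D3(BJ)/def2-SVP this step's barrier moves by +0.3 kcal/mol: from 24.7 kcal/mol to 25.0 kcal/mol. The class's own record, 95 steps computed alike: a median move of 0.0 kcal/mol, eight of ten from -0.8 kcal/mol to +0.8 kcal/mol: this step lies inside that span. At 0.0 kcal/mol the class's median move adds little, so the allowance matters most; the class's median added to the barrier at B3LYP/def2-SVP estimates the barrier at B3LYP-D3(BJ)/def2-SVP for a next step computed alike, 0.8 kcal/mol being the allowance: eight of ten or more of the counted steps lay inside. If nothing is added, this step's barrier at B3LYP/def2-SVP is 0.3 kcal/mol off the one at B3LYP-D3(BJ)/def2-SVP; with the median added the sum reads 24.7 kcal/mol and misses by 0.3 kcal/mol: within the allowance. The 95 steps counted include this step. This step's barrier is better taken from ωB97M-V/def2-TZVP, which on the same geometries gives 36.4 kcal/mol.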